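The bonds to make and to break are named by the atom labels of this drawing: `CC(=O)[N-:9][N+:4](C)=[CH2:5].C[C:3](C#N)=[CH2:7]>>CC(=O)[N:9]1[N:4](C)[CH2:5][CH2:7][C@:3]1(C)C#N`. As drawn, from left to right, this step is a 1,3-dipolar cycloaddition of an azomethine imine to an alkene. Two bonds have to be made. C5-C7 forms between the methylene ends of the two partners, and N9-C3 forms between the negatively charged nitrogen and the substituted alkene carbon. C5-N4 drops to a single bond, and C7-C3 drops to a single bond, with no bond drawn as broken outright. The left-hand molecule is an open chain of C5, N4 and N9. Here N4 carries the formal positive charge and a methyl group, and it is double-bonded to the methylene carbon C5. N9 carries the formal negative charge and an acetyl group. The right-hand molecule is an alkene in which C7 is a bare methylene end, while C3 carries a methyl group and a cyano group. The product is a neutral five-membered ring of two neighbouring nitrogens and three carbons. In it, C3 bears four different groups and is drawn with a defined configuration. The comparison is of electronic energies in the gas phase; one set of geometries, optimised at B3LYP-D3(BJ)/def2-SVP, serves both levels; each reaction energy is taken between the separate, relaxed molecules of the two sides. At B3LYP/def2-SVP this step's reaction energy is -32.4 kcal/mol; at B3LYP-D3(BJ)/def2-SVP it is -42.2 kcal/mol; that is a shift of -9.8 kcal/mol. Among the 238 steps counted for this class, the same change of level shifts the reaction energy by -8.8 kcal/mol in the median, by -10.7 kcal/mol to -7.3 kcal/mol in eight of ten; among those counted, this step lies inside that span. Given a further step of the class, take 8.8 kcal/mol off the value at B3LYP/def2-SVP, and the result estimates its reaction energy at B3LYP-D3(BJ)/def2-SVP, give or take 1.9 kcal/mol, as far as that span reaches from the median; the margin tells how well the one level can stand in for the other in this class, not how accurate either is. For this step the rule yields -32.4 kcal/mol less 8.8 kcal/mol, that is -41.2 kcal/mol; the calculation at B3LYP-D3(BJ)/def2-SVP has -42.2 kcal/mol, a gap of 1.0 kcal/mol, inside the margin.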